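Start with what is drawn. The first partner, `C[CH:2]=[N+:5]=[CH-:8]`, has a methyl group on C2, a positively charged N5 joined to C2 on one side and to C8 on the other, and a terminal C8 that carries the negative charge and one hydrogen. The second partner, `C[CH:1]=O`, is an aldehyde: C1 bears a methyl group, the carbonyl oxygen and the hydrogen H1. The product is `C[C:1](=O)[CH:2](C)[N:5]=[CH2:8]`.

Comparing the two sides of the equation tells what has to happen. C2-C1 forms, which puts the acetyl group on the carbon that already holds the methyl group. C1-H1 breaks, and C8-H1 forms, which turns the charged end into a methylene end. C2-N5 drops to a single bond. The carbonyl group comes through unchanged, and both formal charges are gone in the product. At the saddle point the reacting atoms C1, C2, N5, C8 and H1 form a ring of five atoms.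

How high is the climb to that ring, and how much does the answer depend on the level that is asked? A convention is needed before any energy: barriers are counted from the separated molecules; unless something else is named they are given in electronic energy, in the gas phase, at B3LYP-D3(BJ)/def2-SVP. With the geometries and the energy both from that level, the step shows a barrier in electronic energy above the separated molecules at B3LYP-D3(BJ)/def2-SVP in the gas phase that comes to 17.3 kcal/mol.

Now the other levels, one after another, starting with the one whose name stands next to the geometry's own. Set against B3LYP-D3(BJ)/def2-SVP, B3LYP/def2-SVP//B3LYP-D3(BJ)/def2-SVP raises the barrier, counted from the separated molecules, by 5.8 kcal/mol, both in electronic energy in the gas phase. Then comes the next name in the row, with another basis set as well. Set against B3LYP-D3(BJ)/def2-SVP, M06-2X/def2-TZVP//B3LYP-D3(BJ)/def2-SVP raises the barrier, counted from the separated molecules, by 5.1 kcal/mol, both in electronic energy in the gas phase. The remaining level shares that basis set. Set against B3LYP-D3(BJ)/def2-SVP, ωB97M-V/def2-TZVP//B3LYP-D3(BJ)/def2-SVP raises the barrier, counted from the separated molecules, by 4.1 kcal/mol, both in electronic energy in the gas phase. For anyone who wants to quote a barrier for this hydrogen shift with its carbon-carbon bond formation, here are all four side by side: the barrier in electronic energy above the separated molecules in the gas phase, always with the saddle point and the minima on both sides as optimised at B3LYP-D3(BJ)/def2-SVP, comes to 17.3 kcal/mol at B3LYP-D3(BJ)/def2-SVP, 23.1 kcal/mol at B3LYP/def2-SVP, 22.4 kcal/mol at M06-2X/def2-TZVP and 21.4 kcal/mol at ωB97M-V/def2-TZVP.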